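`CO[B:8](OC)[CH2:1][C:2](C(F)(F)F)=[O:6]`

What sits on and next to the reacting atoms? Boron B8 carries two methoxy groups and the methylene carbon C1. C1 carries two hydrogens and is bonded to the carbonyl carbon C2. C2 carries the trifluoromethyl group and the doubly bonded oxygen O6. The reaction as drawn is `CO[B:8](OC)[CH2:1][C:2](C(F)(F)F)=[O:6]>>CO[B:8](OC)[O:6][C:2](C(F)(F)F)=[CH2:1]`.

As drawn, from left to right, this step is a 1,3-shift of boron from carbon to oxygen in an alpha-boryl ketone.

What kind of molecule is the reactant? It is an open-chain ketone, with one carbonyl group and no ring. One side of the carbonyl carbon bears the trifluoromethyl group, and the other bears the methylene group that links it to boron. Boron has three neighbours as drawn: two oxygens and one carbon. No atom in the drawing carries a formal charge.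

Which atoms take part in the change? There are four: B8, C1, C2 and O6. They form a chain in the reactant, running from boron through the two carbons to oxygen. The methoxy groups keep their places on B8, the trifluoromethyl group keeps its place on C2, and the two hydrogens keep their places on C1. None of the bonds to these groups is among those that change.

What is new in the product? B8-C1 breaks and B8-O6 forms, so boron now bears three oxygens and no carbon. C1-C2 rises to a double bond, which makes C1 a methylene end. C2-O6 drops to a single bond, and O6 now links C2 to boron. The product is open-chain as well, and no formal charge is drawn in it.

Counted from the reactant at its lowest located minimum: electronic energies, gas phase, geometries from B3LYP-D3(BJ)/def2-SVP throughout. The barrier of this step: 32.6 kcal/mol at B3LYP/def2-SVP; 32.6 kcal/mol at B3LYP-D3(BJ)/def2-SVP; the move, 0.0 kcal/mol. The 41 steps of its class computed alike show +0.9 kcal/mol in the median for that change, eight of ten between +0.1 kcal/mol and +1.4 kcal/mol: this step lies under the lower end of that span. A next step of this class computed alike: its barrier at B3LYP/def2-SVP plus the class's median, give or take 0.8 kcal/mol, is what to expect at B3LYP-D3(BJ)/def2-SVP: it held in eight of ten or more of these steps. On this step itself 32.6 kcal/mol with the median added gives 33.5 kcal/mol, 0.9 kcal/mol from the 32.6 kcal/mol at B3LYP-D3(BJ)/def2-SVP: outside that allowance; with nothing added the two barriers lie 0.0 kcal/mol apart; this step is one of the 41 steps counted.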